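How high is the barrier of this step, and how does the quoted number depend on the kind of energy and the level of theory? In `C[C:2]#[N+:6][CH2-:5]`, C2 carries a methyl group and a triple bond to the positively charged N6, and N6 bears the negatively charged methylene end C5. In `COC(OC)[C:9](C)=[CH2:7]`, C7 is a bare methylene end, while C9 carries a methyl group and a dimethoxymethyl group. The whole step is `C[C:2]#[N+:6][CH2-:5].COC(OC)[C:9](C)=[CH2:7]>>COC(OC)[C@@:9]1(C)[CH2:5][N:6]=[C:2](C)[CH2:7]1`. Two bonds form, C2-C7 and C5-C9, and C7-C9 drops to a single bond. The product is a five-membered ring that holds one carbon-nitrogen double bond.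

The step drawn here, read from left to right, is a 1,3-dipolar cycloaddition of a nitrile ylide to an alkene.

The forecaster reasoned that the negative charge on C5 was held only by the adjacent positive nitrogen. The forecaster judged that the alkene would behave like an ordinary terminal olefin. One would expect some cost from C5 attacking the substituted carbon C9. The forecaster reasoned that a pi bond of the alkene and the weak pi system of the ylide would be traded for two strong sigma bonds. The forecaster expected the new quaternary carbon C9 to temper that gain a little.

What follows is electronic energy at ωB97M-V/def2-TZVP on geometries from B3LYP-D3(BJ)/def2-SVP in the gas phase, with each barrier counted from the separated molecules, wherever nothing else is named. The saddle point of the step carries a barrier of 6.5 kcal/mol above the separated molecules, in electronic energy at ωB97M-V/def2-TZVP//B3LYP-D3(BJ)/def2-SVP in the gas phase. The blind forecast of 9.0 kcal/mol for the barrier in electronic energy above the separated molecules at ωB97M-V/def2-TZVP//B3LYP-D3(BJ)/def2-SVP in the gas phase turned out 2.5 kcal/mol too high.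

Zero-point energy comes next, with a barrier of 7.4 kcal/mol above the separated molecules, in electronic energy with zero-point energy at ωB97M-V/def2-TZVP//B3LYP-D3(BJ)/def2-SVP in the gas phase. Enthalpy gives a barrier of 7.0 kcal/mol above the separated molecules, in enthalpy at ωB97M-V/def2-TZVP//B3LYP-D3(BJ)/def2-SVP in the gas phase. Free energy brings a barrier of 19.6 kcal/mol above the separated molecules, in free energy (harmonic, 1 atm) at ωB97M-V/def2-TZVP//B3LYP-D3(BJ)/def2-SVP in the gas phase. The treatment of low modes after Grimme gives each vibration an entropy between that of a harmonic oscillator and that of a free rotor, closer to the rotor the softer the vibration, while zero-point energy and enthalpy stay harmonic. With that treatment the calculation has a barrier of 20.2 kcal/mol above the separated molecules, in free energy (low modes after Grimme, 1 atm) at ωB97M-V/def2-TZVP//B3LYP-D3(BJ)/def2-SVP in the gas phase. The other standard state brings a barrier of 17.7 kcal/mol above the separated molecules, in free energy (harmonic, 1 M) at ωB97M-V/def2-TZVP//B3LYP-D3(BJ)/def2-SVP in the gas phase. Its counterpart with the treated low modes is a barrier of 18.3 kcal/mol above the separated molecules, in free energy (low modes after Grimme, 1 M) at ωB97M-V/def2-TZVP//B3LYP-D3(BJ)/def2-SVP in the gas phase.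

The level of theory is the remaining question. Level after level on the same structures (the saddle point and the minima on both sides, from B3LYP-D3(BJ)/def2-SVP), the barrier in electronic energy above the separated molecules in the gas phase reads 3.4 kcal/mol at B3LYP-D3(BJ)/def2-SVP, 10.0 kcal/mol at B3LYP/6-31G(d), 2.2 kcal/mol at B3LYP-D3(BJ)/6-31G(d), 5.5 kcal/mol at B3LYP-D3(BJ)/def2-TZVP and 6.5 kcal/mol at ωB97M-V/def2-TZVP. Taking the level of the geometries as the reference, going from B3LYP-D3(BJ)/def2-SVP to B3LYP/6-31G(d)//B3LYP-D3(BJ)/def2-SVP, in electronic energy in the gas phase, raises the barrier, counted from the separated molecules, by 6.6 kcal/mol. In the same comparison, going from B3LYP-D3(BJ)/def2-SVP to B3LYP-D3(BJ)/6-31G(d)//B3LYP-D3(BJ)/def2-SVP, in electronic energy in the gas phase, lowers the barrier, counted from the separated molecules, by 1.2 kcal/mol. The third comparison is that going from B3LYP-D3(BJ)/def2-SVP to B3LYP-D3(BJ)/def2-TZVP//B3LYP-D3(BJ)/def2-SVP, in electronic energy in the gas phase, raises the barrier, counted from the separated molecules, by 2.1 kcal/mol.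

The step ends in the product ring. The calculation has a reaction energy that comes to -72.6 kcal/mol between the minima at the two ends of the path, in electronic energy at ωB97M-V/def2-TZVP//B3LYP-D3(BJ)/def2-SVP in the gas phase. The geometry's own level gives a reaction energy that comes to -64.3 kcal/mol between the minima at the two ends of the path, in electronic energy at B3LYP-D3(BJ)/def2-SVP in the gas phase. Next comes a reaction energy that comes to -78.2 kcal/mol between the separate, relaxed molecules of the two sides, in electronic energy at ωB97M-V/def2-TZVP//B3LYP-D3(BJ)/def2-SVP in the gas phase. The blind forecast of -58.0 kcal/mol for the reaction energy in electronic energy between the separate, relaxed molecules of the two sides at ωB97M-V/def2-TZVP//B3LYP-D3(BJ)/def2-SVP in the gas phase turned out 20.2 kcal/mol too high.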